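The reactant `[H]/N=C(\C)[N:4]([CH3:6])O` carries its reacting centre at one end. C6 is a methyl carbon whose only heavy neighbour is N4, and N4 in turn bears a hydroxyl group and the carbon of the amidine unit, which itself holds a methyl group and an imine nitrogen with its hydrogen. In labelled form the reactant is `[H]/N=C(\C)[N:4](O)[CH3:6]`. Two of the methyl hydrogens, H6a and H6b, sit on the same carbon. As drawn, C6-H6a breaks and C6-H6b breaks, while H6a-H6b forms, so that dihydrogen `[H][H]` leaves and the carbon keeps one hydrogen. The other product, `[H]/[C-:6]=[N+:4](O)/C(C)=N/[H]`, is drawn with a formal negative charge on C6, a formal positive charge on N4 and a double bond between them. The three atoms C6, H6a and H6b make up the ring of the transition state, and the link from C6 to N4 lies outside it.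

From the structures alone, the forecaster reasoned that the rest of the molecule would be a spectator apart from N4. The forecaster argued that the hydroxyl group and the amidine carbon should draw electron density away from N4, so that its lone pair would support the carbon left behind only weakly. The forecaster thought that nothing in the molecule would assist the two hydrogens in meeting each other, and it therefore expected a very high barrier. It expected the transition state to come late, with the bond between the hydrogens largely made. The forecaster pictured an unequal stretching of the two bonds from carbon to hydrogen, in which C6-H6a would lengthen before C6-H6b. Since it saw no intermediate and no second event, it expected a path in a single stage.

Two conventions are needed for following the path. On the energies, barriers are counted from the minimum at the reactant end of the path; unless something else is named they are given in electronic energy, in the gas phase, at B3LYP-D3(BJ)/def2-SVP. On the electronic description, the charges are IAO charges and the bond orders are of Wiberg's kind, in the IAO basis.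

The place to look at the reactant end of the stretch is the triangle of C6, H6a and H6b, and in particular the separation of the two hydrogens. In the calculation, 1% into the stretch of the path in which the bonds change, the electronic energy at B3LYP-D3(BJ)/def2-SVP in the gas phase stands at 43.5 kcal/mol above the minimum at the reactant end of the path; H6a-H6b is 1.37 Å long (bond order 0.03), C6-H6a is 1.10 Å long (0.92), C6-H6b is 1.35 Å long (0.87).

The next question is how high the top of the path stands. The saddle point corresponds to a 78.8 kcal/mol barrier in electronic energy above the minimum at the reactant end of the path at B3LYP-D3(BJ)/def2-SVP in the gas phase. A single-point energy on the same geometry yields an 82.8 kcal/mol barrier in electronic energy above the minimum at the reactant end of the path at ωB97M-V/def2-TZVP//B3LYP-D3(BJ)/def2-SVP in the gas phase. Regarding the height, the blind forecast of 80.0 kcal/mol for the barrier in electronic energy above the minimum at the reactant end of the path at B3LYP-D3(BJ)/def2-SVP in the gas phase came out 1.2 kcal/mol too high, which counts as a hit.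

Where along the bond changes does this top lie? The transition state lies at 42% of the stretch of the path in which the bonds change. On its position, the blind forecast that the transition state would be late does not hold: judged by how far the bond changes have come, the transition state is central.

What remains is the product end, where the thing to inspect is how the departing pair of hydrogens stands relative to C6. The computed path shows that 96% into the stretch of the path in which the bonds change, the electronic energy at B3LYP-D3(BJ)/def2-SVP in the gas phase stands at 67.8 kcal/mol above the minimum at the reactant end of the path; H6a-H6b is 0.77 Å long (bond order 0.91), C6-H6a is 1.93 Å long (0.08), C6-H6b is 2.48 Å long (0.06).

Two matters of sequence are left. For the two bonds from carbon to hydrogen, the blind forecast that C6-H6a would change before C6-H6b along the path has the numbers leaning against it: they put C6-H6b ahead, though not by enough on every measure for a firm call. The forecast that the path would run in one stage holds: along the path the bonds change in one stage.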